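Let us begin at the reactant end of the path, with the two partners on the board exactly as drawn. The whole step, with labels on the reacting atoms, is `C=C/[CH:8]=[N+:7](/C)[O-:4].FC(F)[C:1]#[CH:2]>>C=C[C@H:8]1[N:7](C)[O:4][CH:2]=[C:1]1C(F)F`. As drawn, from left to right, this step is a 1,3-dipolar cycloaddition of a nitrone to an alkyne.

Take the left-hand molecule. C8 carries one hydrogen and the vinyl group, and it is double-bonded to N7. N7 also carries a methyl group and O4, with a formal positive charge on N7 and a formal negative charge on O4. Now the right-hand molecule. C1 and C2 are joined by a triple bond; C1 carries the difluoromethyl group, and C2 carries a hydrogen.

Reading across the arrow, we see two bonds form, C8-C1 and O4-C2. C8 and O4 are the two ends of the chain C8, N7, O4, and C1 and C2 are the two carbons of the triple bond. On the right of the arrow a ring of five atoms stands on the board: it runs C8, N7, O4, C2, C1 and back to C8. C8-N7 drops to a single bond. C1-C2 is drawn double on that side, and both formal charges are gone. C8 keeps its vinyl group, C1 its difluoromethyl group, N7 its methyl group and C2 its hydrogen.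

We need two conventions on the board for everything that comes. The level is B3LYP-D3(BJ)/def2-SVP in the gas phase and the energies are given in electronic energy, unless something else is named; a barrier is counted from the complex of the two partners. The bond orders are of Wiberg's kind, in the IAO basis.

We put a finger on the pairs that the arrow joins, C8 with C1 and O4 with C2, and look at C8-C1 and O4-C2: at 4% of the stretch of the path in which the bonds change the electronic energy at B3LYP-D3(BJ)/def2-SVP in the gas phase is 6.9 kcal/mol above the complex of the two partners, with C8-C1 at 2.68 Å (bond order 0.05), O4-C2 at 2.37 Å (0.10).

Where on the path does the transition state lie? The transition state comes at 41% of the stretch of the path in which the bonds change.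

How high is it? The calculation gives a barrier of 14.9 kcal/mol in electronic energy above the complex of the two partners at B3LYP-D3(BJ)/def2-SVP in the gas phase. Beside it stands a barrier of 16.2 kcal/mol in electronic energy above the complex of the two partners at ωB97M-V/def2-TZVP//B3LYP-D3(BJ)/def2-SVP in the gas phase.

How far have the two forming bonds come at that saddle point? The two forming bonds have made 32% of their change in bond order at the transition state, on average: by that measure (under 40% early, over 60% late) it is early; where it lies on the way, in per cent of the stretch, is another measure. The path runs in one stage.

Then we return to C8-C1 and O4-C2: at 77% of the stretch of the path in which the bonds change the electronic energy at B3LYP-D3(BJ)/def2-SVP in the gas phase is 7.6 kcal/mol below the complex of the two partners, with C8-C1 at 1.84 Å (bond order 0.76), O4-C2 at 1.58 Å (0.88). At 77% of that stretch the path is not yet at its end: the energy there lies 32.2 kcal/mol above the minimum at the product end of the path. For the whole step, the calculation finds a reaction energy of -39.8 kcal/mol in electronic energy between the minima at the two ends of the path at B3LYP-D3(BJ)/def2-SVP in the gas phase.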